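Notes to self: one series, five members.

One ring carbon is the position that varies, and five groups are tried on it: methoxycarbonyl, tert-butyl, trifluoromethyl, methoxy and chloro. Keep the methoxycarbonyl member in mind as the drawing to work from: `COC(=O)c1c[nH:5][c:8](=[O:7])cn1.[OH2:6]>>COC(=O)c1c[n:5][c:8]([OH:7])cn1.[OH2:6]`.

On the left of the arrow stand `COC(=O)c1c[nH:5][c:8](=[O:7])cn1` and one molecule of water, `[OH2:6]`. The ring has six atoms, four carbons and two nitrogens. N5 carries H5, and C8 carries O7 as a carbonyl oxygen. On the right stands `COC(=O)c1c[n:5][c:8]([OH:7])cn1`, where N5 has lost H5 and O7 is a hydroxyl oxygen bearing the former H6. The water on that side, `[OH2:6]`, holds H5 where H6 was.

Read bond by bond, two bonds form and two break. H5-O6 and O7-H6 form, while H5-N5 and O6-H6 break. C8-O7 drops to a single bond. In plain words, H5 goes from N5 to O6, and H6 goes from O6 to O7. Water goes in and water comes out, carrying one hydrogen across and giving up one of its own. Every drawn species is neutral. All five members share this same set of changes, and the labels of the reacting atoms are the same in all five blocks of atoms.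

Now, where does the group sit relative to those atoms? In the labelled drawing `COC(=O)c1c[nH:5][c:8](=[O:7])cn1`, the group is bonded to an unlabelled ring carbon. That carbon has the unlabelled ring nitrogen on one side and a ring carbon bearing hydrogen on the other. It stands straight across the ring from C8, and one ring carbon separates it from N5. The group itself contains none of the reacting atoms.

The other four starting molecules are `CC(C)(C)c1c[nH]c(=O)cn1`, `O=c1cnc(C(F)(F)F)c[nH]1`, `COc1c[nH]c(=O)cn1` and `O=c1cnc(Cl)c[nH]1`. Sorted by the atom that joins the group to the ring, methoxycarbonyl, tert-butyl and trifluoromethyl are linked through carbon, methoxy through oxygen, and chloro through chlorine. Within the carbon-linked three, the joining carbon bears a carbonyl oxygen and a methoxy oxygen, or three methyl groups, or three fluorines.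

Questions to carry forward. How high is the climb for each member? Do the carbon-linked groups stand apart from the other two? Which other quantity changes along with the barrier? And where do the four bonds stand at the saddle point?

Energies now, and one convention for all of them: energies are given in electronic energy at ωB97M-V/def2-TZVP//B3LYP-D3(BJ)/ma-def2-SVP (with p functions on hydrogen) in a conductor-like polarizable continuum model of water and a barrier is counted from the separated molecules, unless something else is named; the geometries were optimised in that medium too. Of the carbon-linked groups, methoxycarbonyl and tert-butyl go side by side, and in the calculation the barrier in electronic energy above the separated molecules at ωB97M-V/def2-TZVP//B3LYP-D3(BJ)/ma-def2-SVP (with p functions on hydrogen) in a conductor-like polarizable continuum model of water for the methoxycarbonyl member, 10.8 kcal/mol, is lower than that for the tert-butyl member, 12.4 kcal/mol. The third carbon-linked group comes in with a barrier of 10.5 kcal/mol in electronic energy above the separated molecules at ωB97M-V/def2-TZVP//B3LYP-D3(BJ)/ma-def2-SVP (with p functions on hydrogen) in a conductor-like polarizable continuum model of water for the trifluoromethyl member. For the oxygen-linked and the chlorine-linked groups, the barrier in electronic energy above the separated molecules at ωB97M-V/def2-TZVP//B3LYP-D3(BJ)/ma-def2-SVP (with p functions on hydrogen) in a conductor-like polarizable continuum model of water for the methoxy member, 8.6 kcal/mol, and that for the chloro member, 9.6 kcal/mol, are about the same. Across the five members the calculation has a range of 3.8 kcal/mol between the lowest and the highest value of the barrier in electronic energy above the separated molecules at ωB97M-V/def2-TZVP//B3LYP-D3(BJ)/ma-def2-SVP (with p functions on hydrogen) in a conductor-like polarizable continuum model of water in the series. Beside it stands a range of 3.2 kcal/mol between the lowest and the highest value of the barrier in electronic energy above the separated molecules at B3LYP-D3(BJ)/ma-def2-SVP (with p functions on hydrogen) in a conductor-like polarizable continuum model of water in the series.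

Next quantity: the energy of the whole step, from the relaxed molecules on one side to those on the other. In rising order of the reaction energy in electronic energy between the separate, relaxed molecules of the two sides at ωB97M-V/def2-TZVP//B3LYP-D3(BJ)/ma-def2-SVP (with p functions on hydrogen) in a conductor-like polarizable continuum model of water: the methoxy member, -1.6 kcal/mol; the chloro member, 1.1 kcal/mol; the trifluoromethyl member, 3.7 kcal/mol, and the tert-butyl member, 3.8 kcal/mol, and the methoxycarbonyl member, 4.3 kcal/mol, about the same.

Does the reaction energy go along with the barrier here?

Among the five members, in every pair that differs in both, the lower barrier in electronic energy above the separated molecules at ωB97M-V/def2-TZVP//B3LYP-D3(BJ)/ma-def2-SVP (with p functions on hydrogen) in a conductor-like polarizable continuum model of water goes with the lower reaction energy between the separate, relaxed molecules of the two sides; in two further pairs the barrier differs though the reaction energy does not.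

Now to the saddle point and the four bonds there. For how far the bonds have come, the bond orders are of Wiberg's kind, in the IAO basis, at B3LYP-D3(BJ)/ma-def2-SVP (with p functions on hydrogen). The transition state is central in all five members. How far have the four bonds come on average? In the optimised structures the four forming and breaking bonds have made 47% of their change in bond order on average at the transition state of the chloro member, and the four forming and breaking bonds have made 50% of their change in bond order on average at the transition state of the tert-butyl member.

How evenly do they change? In rising order of the synchronicity at the transition state: the trifluoromethyl member, 0.80, and the methoxycarbonyl member, 0.81, and the chloro member, 0.82, about the same; the methoxy member, 0.92, and the tert-butyl member, 0.93, about the same.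

Then the distances, one at a time, with O7-H6 up next. In rising order of the length of O7-H6 at the transition state: the tert-butyl member, 1.28 Å, and the methoxy member, 1.29 Å, about the same; the chloro member, 1.40 Å, and the methoxycarbonyl member, 1.40 Å, and the trifluoromethyl member, 1.41 Å, about the same.

Does the O7-H6 distance at the transition state go along with the barrier here?

Among the five members, in three of the five pairs that differ in both, the lower barrier in electronic energy above the separated molecules at ωB97M-V/def2-TZVP//B3LYP-D3(BJ)/ma-def2-SVP (with p functions on hydrogen) in a conductor-like polarizable continuum model of water goes with the longer O7-H6 distance at the transition state, in the other two with the shorter: the two do not go one way together; in two further pairs the barrier differs though that distance does not.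

H5-O6 comes next, on the water side. In rising order of the length of H5-O6 at the transition state: the methoxycarbonyl member, 1.11 Å, and the trifluoromethyl member, 1.12 Å, and the chloro member, 1.14 Å, about the same; the tert-butyl member, 1.18 Å, and the methoxy member, 1.19 Å, about the same. The remaining bond at O6 is O6-H6. In rising order of the length of O6-H6 at the transition state: the methoxycarbonyl member, 1.09 Å, and the trifluoromethyl member, 1.09 Å, and the chloro member, 1.10 Å, about the same; the methoxy member, 1.16 Å, and the tert-butyl member, 1.17 Å, about the same.

For H5-N5, the values go member by member. The carbon-linked pair with the ring-side numbers to hand are H5-N5 measuring 1.44 Å at the transition state of the trifluoromethyl member and H5-N5 measuring 1.45 Å at the transition state of the methoxycarbonyl member. Then come H5-N5 measuring 1.41 Å at the transition state of the chloro member, H5-N5 measuring 1.34 Å at the transition state of the tert-butyl member and H5-N5 measuring 1.32 Å at the transition state of the methoxy member.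

What stands out inside single members? In the chloro case, at the transition state of the chloro member, O7-H6 is less advanced than H5-N5, and O7-H6 and O6-H6 are about equally far along at the transition state of the chloro member. The trifluoromethyl case reads this way: at the transition state of the trifluoromethyl member, H5-N5 is further along than O6-H6, and O6-H6 and O7-H6 are about equally far along at the transition state of the trifluoromethyl member. For the methoxycarbonyl case, H5-O6 is further along than O7-H6 at the transition state of the methoxycarbonyl member.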